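In `CNC(=O)[c:10]1[c:8]([O:7][CH2:3][CH:1]=[CH2:11])cc[cH:6][cH:2]1` the oxygen O7 sits on ring carbon C8 and carries an allyl chain of C3, C1 and C11, with C3 on the oxygen and C11 as the free methylene end. The ring carbon next door, C10, bears the methylamide group. The structure on the other side is `CNC(=O)[C@:10]1([CH2:11][CH:1]=[CH2:3])[C:8](=[O:7])C=C[CH:6]=[CH:2]1`: C8 is now a carbonyl carbon with O7, and C10 holds both the methylamide group and the allyl chain, attached through C11.

What has to change to get from one structure to the other? C10-C11 forms and O7-C3 breaks. C8-O7 rises to a double bond, C3-C1 rises to a double bond, and C1-C11 drops to a single bond. The step drawn here, read from left to right, is a Claisen-type [3,3]-sigmatropic rearrangement of an allyl vinyl or allyl aryl ether, sulfide or amine.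

Any number for this step belongs to some level, so where do the structures come from? The saddle point and the minima on both sides were optimised at B3LYP-D3(BJ)/def2-SVP, and at the saddle point six of the labelled atoms form a ring in a boat shape. Every other level here is a single point on those structures. Two questions stay open. What does going to each of the other levels do to the barrier? And what barrier does each level then give?

For the energies, what follows is electronic energy at B3LYP-D3(BJ)/def2-SVP in the gas phase, with each barrier counted from the reactant at its lowest located minimum, wherever nothing else is named.

Take the level that changes the basis set alone. With B3LYP-D3(BJ)/def2-SVP as the reference, B3LYP-D3(BJ)/6-31G(d)//B3LYP-D3(BJ)/def2-SVP gives a barrier, counted from the reactant at its lowest located minimum, that is 2.0 kcal/mol lower, in electronic energy in the gas phase. What of a level that keeps the basis set and changes the functional? With B3LYP-D3(BJ)/def2-SVP as the reference, ωB97X-D/def2-SVP//B3LYP-D3(BJ)/def2-SVP gives a barrier, counted from the reactant at its lowest located minimum, that is 8.8 kcal/mol higher, in electronic energy in the gas phase. One level remains, and it changes both functional and basis set. With B3LYP-D3(BJ)/def2-SVP as the reference, PBE0-D3(BJ)/def2-TZVP//B3LYP-D3(BJ)/def2-SVP gives a barrier, counted from the reactant at its lowest located minimum, that is 2.9 kcal/mol higher, in electronic energy in the gas phase.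

Now the barriers themselves, beginning at the geometry's own level. The reactant faces a barrier of 32.1 kcal/mol in electronic energy above the reactant at its lowest located minimum at B3LYP-D3(BJ)/def2-SVP in the gas phase. Taking the levels in the same sequence, the step has a barrier of 30.1 kcal/mol in electronic energy above the reactant at its lowest located minimum at B3LYP-D3(BJ)/6-31G(d)//B3LYP-D3(BJ)/def2-SVP in the gas phase. Next comes a barrier of 40.9 kcal/mol in electronic energy above the reactant at its lowest located minimum at ωB97X-D/def2-SVP//B3LYP-D3(BJ)/def2-SVP in the gas phase. The last of the three gives a barrier of 35.0 kcal/mol in electronic energy above the reactant at its lowest located minimum at PBE0-D3(BJ)/def2-TZVP//B3LYP-D3(BJ)/def2-SVP in the gas phase.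

What separates the product from the reactant? The same question goes to each level in turn. The geometry's own level returns a reaction energy of 11.0 kcal/mol in electronic energy between the reactant and the product, each at its lowest located minimum at B3LYP-D3(BJ)/def2-SVP in the gas phase. Next stands a reaction energy of 9.6 kcal/mol in electronic energy between the reactant and the product, each at its lowest located minimum at B3LYP-D3(BJ)/6-31G(d)//B3LYP-D3(BJ)/def2-SVP in the gas phase. After it comes a reaction energy of 10.3 kcal/mol in electronic energy between the reactant and the product, each at its lowest located minimum at ωB97X-D/def2-SVP//B3LYP-D3(BJ)/def2-SVP in the gas phase. The calculation closes on a reaction energy of 10.5 kcal/mol in electronic energy between the reactant and the product, each at its lowest located minimum at PBE0-D3(BJ)/def2-TZVP//B3LYP-D3(BJ)/def2-SVP in the gas phase.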